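`COCc1cccc([C:1]2=[CH:3][C:2](=[O:8])[C:9](=[O:5])[O:4]2)c1`

Take the reactant as drawn, and you will see a five-membered ring holding one oxygen and four carbons. C9 carries the exocyclic oxygen O5 and is bonded to O4 on one side and to C2 on the other. C2 carries O8 and sits next to C3, which bears one hydrogen. C1 links back to O4, is double-bonded to C3 and carries the aryl ring with its ether side chain.

Here is the step as drawn: `COCc1cccc([C:1]2=[CH:3][C:2](=[O:8])[C:9](=[O:5])[O:4]2)c1>>COCc1cccc([C:1]([CH:3]=[C:2]=[O:8])=[O:4])c1.[C-:9]#[O+:5]`.

As drawn, from left to right, this step is a loss of carbon monoxide from a furan-2,3-dione to an alpha-oxoketene.

You can read two breaking bonds off the drawing: O4-C9 and C9-C2, both at C9. That carbon leaves with O5 as carbon monoxide. O4-C1 rises to a double bond, C2-C3 rises to a double bond, C9-O5 rises to a triple bond, and C3-C1 drops to a single bond.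

What would you expect from these structures? The forecaster reasoned that C9-C2 would be the weak link, joining two adjacent carbonyl carbons. The ester bond O4-C9 should be stronger, and it should break later. The forecaster expected C9-C2 to stretch first and O4-C9 to follow in a second stage. The forecaster assumed that the products would lie above the closed ring in electronic energy, which should push the transition state to the middle of the path. The forecaster judged the barrier from the strong heating that it thought such a ring would need.

Now walk the path yourself, keeping your eye on C9. Unless something else is named, an energy here is an electronic energy at B3LYP-D3(BJ)/def2-SVP in the gas phase, and a barrier is counted from the minimum at the reactant end of the path. For the bonds, the charges are IAO charges and the bond orders are of Wiberg's kind, in the IAO basis.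

Where does the transition state lie? The transition state lies at 49% of the stretch of the path in which the bonds change. Look at O4-C9 and C9-C2 at that spot. 49% into the stretch of the path in which the bonds change, the electronic energy at B3LYP-D3(BJ)/def2-SVP in the gas phase stands at 28.5 kcal/mol above the minimum at the reactant end of the path; O4-C9 is 2.07 Å long (bond order 0.25), C9-C2 is 2.08 Å long (0.35).

How high is that saddle? The climb comes out as a barrier of 28.3 kcal/mol in electronic energy above the minimum at the reactant end of the path at ωB97M-V/def2-TZVP//B3LYP-D3(BJ)/def2-SVP in the gas phase. Beside it stands a barrier of 28.5 kcal/mol in electronic energy above the minimum at the reactant end of the path at B3LYP-D3(BJ)/def2-SVP in the gas phase. The blind forecast of 33.0 kcal/mol for the barrier in electronic energy above the minimum at the reactant end of the path at B3LYP-D3(BJ)/def2-SVP in the gas phase came out 4.5 kcal/mol too high.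

The blind forecast that the transition state would be central does not hold: judged by how far the bond changes have come at the transition state, 68% on average (under 40% early, over 60% late), the transition state is late; the per cent of the stretch says where it lies on the way, which is another measure.

Do O4-C9 and C9-C2 change together, or one after the other? The blind forecast that C9-C2 would change before O4-C9 along the path does not hold: along the path O4-C9 changes before C9-C2. In the calculation, O4-C9 reaches half of its change at 27% of the stretch of the path in which the bonds change, and C9-C2 reaches half of its change at 43% of that stretch. Concerning the shape of the path, the blind forecast that the path would run in two stages does not hold: the path has a single stage.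

Look once more at O4-C9 and C9-C2. 74% into the stretch of the path in which the bonds change, the electronic energy at B3LYP-D3(BJ)/def2-SVP in the gas phase stands at 26.3 kcal/mol above the minimum at the reactant end of the path; O4-C9 is 2.29 Å long (bond order 0.13), C9-C2 is 2.41 Å long (0.13). At 74% of that stretch the path is not yet at its end: the energy there lies 7.0 kcal/mol above the minimum at the product end of the path. The calculation gives a 19.3 kcal/mol reaction energy in electronic energy between the minima at the two ends of the path at B3LYP-D3(BJ)/def2-SVP in the gas phase.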